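Notes to self on the ring closure `CC(=O)[N-:3][N+:6](C)=[CH2:1].COC[C:8]#[CH:9]>>COC[C:8]1=[CH:9][N:3](C(C)=O)[N:6](C)[CH2:1]1`. What the forecaster could see: the drawn structures, the list of bonds that change, the level and medium, and the questions asked. What it could not see: any number from the calculation, meaning any energy, length or bond order.

Names before anything else: partner A is `[CH2:1]=[N+:6](C)[N-:3]C(C)=O`, which bears C1, N3 and N6, and partner B is `[CH:9]#[C:8]COC`, which bears C8 and C9. Reading off the drawing: in partner A the methylene carbon C1 is doubly bonded to the cationic, methyl-bearing N6, and N6 is bonded to the anionic N3, which carries the acetyl group. In partner B the triple bond joins C8, which bears the methoxymethyl group, to C9, which bears only a hydrogen. C1-C8 forms and N3-C9 forms, and the product is a five-membered ring. In the drawn product the bond from C1 to N6 is single and the bond from C8 to C9 is double.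

Now the forecast, retold briefly. The forecaster reasoned that the acetyl group spreads the negative charge of N3 into the carbonyl. It reasoned, mistakenly, that N3 would therefore be the poorer nucleophile (in an azomethine imine like partner A, this nitrogen is the nucleophilic end) and, on that premise, that C1 would carry the attack. The forecaster judged the methoxymethyl group to give the alkyne almost no electronic bias. It expected the carbon-carbon contact to be the shorter of the two at the saddle point, with both distances in the usual range of forming bonds. On the barrier, the forecaster argued that an alkyne would have to bend out of its linear shape and that an acylated dipole should be somewhat stabilised. It also reasoned that starting from the complex would mean that the cost of bringing the partners together was already paid, so the climb should be of middling height. On position, the forecaster thought that a strongly exergonic closure would put the saddle point neither at the reactant side nor at the product side, and it guessed central.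

Over to the calculation, geometry to start with. The optimised saddle point has a C1-C8 distance of 2.20 Å at the transition state. The forecast of 2.20 Å for C1-C8 came out exactly right, which counts as a hit. For reference, this contact ends as a C1-C8 distance of 1.51 Å at the product end of the path. The other contact comes out as an N3-C9 distance of 2.35 Å at the transition state. On that length, the forecast of 2.42 Å for N3-C9 came out 0.07 Å too long, which counts as a hit. It ends as an N3-C9 distance of 1.40 Å at the product end of the path.

Next the energies, and the convention needs fixing once: unless something else is named, an energy here is a free energy (low modes after Grimme, 1 atm) at ωB97M-V/def2-TZVP on geometries from B3LYP-D3(BJ)/def2-SVP in the gas phase, and a barrier is counted from the complex of the two partners. The whole step has a -50.1 kcal/mol reaction energy in free energy (low modes after Grimme, 1 atm) between the minima at the two ends of the path at ωB97M-V/def2-TZVP//B3LYP-D3(BJ)/def2-SVP in the gas phase. I also want the spread over functionals in my notes: on the geometries optimised at B3LYP-D3(BJ)/def2-SVP, the saddle point's and those of the minima on both sides, the barrier in free energy (low modes after Grimme, 1 atm) above the complex of the two partners in the gas phase comes to 14.5 kcal/mol at B3LYP-D3(BJ)/def2-SVP, 16.1 kcal/mol at B3LYP/6-31G(d), 13.7 kcal/mol at B3LYP-D3(BJ)/6-31G(d), 17.3 kcal/mol at M06-2X/def2-TZVP and 16.6 kcal/mol at ωB97M-V/def2-TZVP. The entry I keep as the reference is a barrier of 16.6 kcal/mol in free energy (low modes after Grimme, 1 atm) above the complex of the two partners at ωB97M-V/def2-TZVP//B3LYP-D3(BJ)/def2-SVP in the gas phase. The blind forecast of 20.0 kcal/mol for the barrier in free energy (low modes after Grimme, 1 atm) above the complex of the two partners at ωB97M-V/def2-TZVP//B3LYP-D3(BJ)/def2-SVP in the gas phase came out 3.4 kcal/mol too high.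

A side note on media, kept apart from the free energies: going from the gas phase to the SMD (solvation model based on density) continuum model of toluene at B3LYP-D3(BJ)/def2-SVP, in electronic energy, moves the barrier, counted from the separated molecules, by 0.5 kcal/mol, which counts as about the same. With the other solvent, going from the gas phase to the SMD (solvation model based on density) continuum model of acetonitrile at B3LYP-D3(BJ)/def2-SVP, in electronic energy, raises the barrier, counted from the separated molecules, by 1.2 kcal/mol.

Then the electronic look of the saddle point. Convention: charges are IAO charges and bond orders are Wiberg bond orders in the IAO basis, at B3LYP-D3(BJ)/def2-SVP. The two new contacts show a bond order of 0.32 for C1-C8 at the transition state and a bond order of 0.23 for N3-C9. The two old multiple bonds stand at a bond order of 1.40 for C1-N6 and a bond order of 2.52 for C8-C9. Charge moving between the molecules: partner A has given up 0.04 e of charge at the transition state, and partner B has taken up 0.04 e of charge at the transition state. On the anionic nitrogen I find -0.39 e on N3 at the reactant end of the path and -0.32 e on N3 at the transition state. The calculation also assigns a synchronicity of 0.80 at the transition state.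

How far along the path does all this sit? In bond-order terms, C1-C8 has covered 32% of the way to its product bond order at the transition state, and N3-C9 has covered 21% of the way to its product bond order. As an average, the two forming bonds have made 26% of their change in bond order on average. Where that places the saddle point: the blind forecast that the transition state would be central does not hold: the transition state is early.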